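The problem as it is set: the reaction `[H]/N=[C:6]1\[CH2:4][C:3]1(O)[N:2]=C>>[H]/N=[C:6](/[N:2]=C)[C:3](O)=[CH2:4]` takes a three-membered ring apart and moves a nitrogen substituent from one ring carbon to another. How high is the barrier, and where does the saddle point lie between the two sides? On the convention of the answer: barriers are counted from the reactant as the data set optimised it on its own; unless something else is named they are given in electronic energy, in the gas phase, at B3LYP-D3/TZVP. The RGD1 data set reports no path followed from this saddle point at a DFT level; it assigned the saddle point to this reaction with a trained classifier; the energies, at B3LYP-D3/TZVP, are the set's own, and the bond orders and charges are ours, at B3LYP-D3(BJ)/def2-SVP on the set's geometries. The data set lists this step in the opposite direction: the side told here as the reactant is the one that it lists as the product, and the barrier told here is counted from the data set's own energies of the saddle point and of that side.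

The solution begins with the drawn structures. In the reactant `[H]/N=[C:6]1\[CH2:4][C:3]1(O)[N:2]=C` the atoms C3, C4 and C6 make up the ring. C3 carries a hydroxyl group and the nitrogen N2, which is itself doubly bonded to a methylene group. C4 is a ring methylene, and C6 carries an exocyclic imine nitrogen. In the product `[H]/N=[C:6](/[N:2]=C)[C:3](O)=[CH2:4]` there is no ring. Set side by side, the two pictures show that C6-C4 breaks, C3-N2 breaks and C6-N2 forms, while C3-C4 rises to a double bond. The atoms C3, C4, C6 and N2 are the reacting atoms, and at the transition state they form a ring of four.

Two questions remain for the solver: what the rearrangement costs, and what the changing bonds look like at the saddle point.

On the cost, the forecaster reasoned that opening the small ring and gaining an extended conjugated system should make the product the more stable side. It thought that the hydroxyl group on C3 would support positive character arising at C3 as N2 departs, and that the lone pair on N2 would ease the shift. The forecaster argued that two sigma bonds would nevertheless have to be largely broken in an awkward arrangement, with N2 expected to reach across the ring. The barrier it expected was a real one, of middling height for a ring-opening rearrangement.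

For this case the calculation gives a 66.1 kcal/mol barrier in electronic energy at B3LYP-D3/TZVP in the gas phase (above the reactant as the data set optimised it on its own). On the barrier: the blind forecast of 31.0 kcal/mol for the barrier in electronic energy at B3LYP-D3/TZVP in the gas phase (above the reactant as the data set optimised it on its own) lies 35.1 kcal/mol under the calculated value. Between the two sides the calculation gives a -24.9 kcal/mol reaction energy in electronic energy at B3LYP-D3/TZVP in the gas phase (between the molecules of the two sides, each as the data set optimised it on its own). The way back has a reverse barrier of 91.0 kcal/mol in electronic energy at B3LYP-D3/TZVP in the gas phase (above the product as the data set optimised it on its own).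

On the geometry, the forecaster reasoned that C6-C4 should be stretched past a normal single bond without being severed, since it pictured the electrons of that bond feeding the new double bond. It expected C6-N2 to be somewhat longer than C6-C4, because it thought that bonding to the migrating nitrogen would come slightly behind the ring cleavage.

The calculated saddle point shows lengths of 2.46 Å for C6-C4 and 1.97 Å for C3-N2 and 2.17 Å for C6-N2 at the transition state. The forecast that C6-N2 would be longer than C6-C4 does not hold. On the ring bond: the forecast of 2.02 Å for C6-C4 is 0.44 Å shorter than the calculated value. On the new bond to nitrogen: the forecast of 2.12 Å for C6-N2 is 0.05 Å shorter than the calculated value and counts as a hit.

The distances alone leave open how far each bond has changed, and for that the bond orders are needed: bond orders are Wiberg bond orders in the IAO basis and charges are IAO charges, at B3LYP-D3(BJ)/def2-SVP on the data set's geometries. For the two breaking bonds, C6-C4 has made 78% of its change in bond order at the transition state, and C3-N2 has made 63% of its change in bond order. For the forming bond, C6-N2 has made 25% of its change in bond order. Accordingly C6-C4 is further along than C6-N2 at the transition state, and at the transition state, C6-N2 is less advanced than C3-N2. For the fourth changing bond the calculation gives a C3-C4 bond order of 1.39 at the transition state. The charges there show C4 with a charge of -0.49 e and C3 with a charge of 0.26 e.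

What remains is the position of the saddle point between the two sides. Over the bonds as a set, the three forming and breaking bonds have made 55% of their change in bond order on average, and the saddle point is central.

Answer: a barrier of 66.1 kcal/mol in electronic energy at B3LYP-D3/TZVP in the gas phase (above the reactant as the data set optimised it on its own); a central transition state.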